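`COC(=O)c1ccc([C@H:7]([CH3:2])[O:3][C:1](C)=[O:9])cc1>>COC(=O)c1ccc([CH:7]=[CH2:2])cc1.C[C:1](=[O:3])[OH:9]`

`C[C:1](=[O:9])[O:3][C@@H:7](C(=O)C(F)(F)F)[CH3:2]>>C[C:1]([OH:9])=[O:3].O=C(C(F)(F)F)[CH:7]=[CH2:2]`

The two reactions shown share their class: either one, taken from left to right as drawn, is an ester pyrolysis (syn elimination of an acid from a carboxylic or carbonic ester).

The 4-(methoxycarbonyl)phenyl member and the trifluoroacetyl member share one reacting core: an acetate ester whose oxygen O3 is bound to C7, a carbon that also carries one hydrogen, the methyl carbon C2 and one other group. In the acetyl part, C1 bears a methyl group, a double bond to O9 and a single bond to O3. H2 is one of the three hydrogens on C2. Each left-hand side is one such ester. Each right-hand side holds two molecules: acetic acid, the same in both reactions, and an alkene with C7 and C2 as its double-bonded carbons. Two bonds break, H2-C2 and C7-O3, and H2-O9 is the new bond. C2-C7 rises to a double bond. O3-C1 rises to a double bond, and C1-O9 drops to a single bond. The changed group stands on C7, an atom whose bonds change, on both sides of each reaction. In the 4-(methoxycarbonyl)phenyl member it is a benzene ring joined to C7 through a ring carbon, with the methoxycarbonyl group on the ring carbon opposite. In the trifluoroacetyl member it is a ketone carbonyl carbon joined to C7, and that carbon bears the trifluoromethyl group.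

What is compared throughout is the electronic reaction energy at B3LYP-D3(BJ)/def2-SVP; both reaction energies are defined alike: the difference between the separate, relaxed molecules of the two sides, with the left-hand side subtracted; the same structures, those optimised in the gas phase, are used in both media; reaction energies are ranked with their signs, the more negative being the lower, and not ranked at 1.0 kcal/mol or less apart. For the reaction energy in the gas phase the calculation returns 19.0 kcal/mol for the 4-(methoxycarbonyl)phenyl member and 18.4 kcal/mol for the trifluoroacetyl member; the two differ by 0.6 kcal/mol: too close to call. In a conductor-like polarizable continuum model of acetonitrile the reaction energy of the 4-(methoxycarbonyl)phenyl member is 16.3 kcal/mol and that of the trifluoroacetyl member 15.0 kcal/mol, so that the trifluoroacetyl member lies 1.3 kcal/mol lower. On paper, the trifluoroacetyl member's reaction forwards and the 4-(methoxycarbonyl)phenyl member's backwards add up to an exchange, whose energy is the trifluoroacetyl member's reaction energy less the 4-(methoxycarbonyl)phenyl member's. The shifts from the gas phase to the conductor-like model of acetonitrile are -2.7 kcal/mol (the 4-(methoxycarbonyl)phenyl member) and -3.4 kcal/mol (the trifluoroacetyl member); the difference was -0.6 kcal/mol and becomes -1.3 kcal/mol: a change of 0.7 kcal/mol. The count for this class covers 156 pairs built from 168 reactions: a pair's difference changes by a median of 0.3 kcal/mol, against 2.9 kcal/mol for a reaction energy alone, both as sizes; in eight pairs out of ten the change is 0.6 kcal/mol or less; ranking is possible in the gas phase for 87 pairs: in the conductor-like model of acetonitrile the ranking comes out the same in 75, opposite in none, too close to call in 12; this pair is one of the pairs counted for the class. In the case of one more pair from this class, the difference in the conductor-like model of acetonitrile can be put equal to the one in the gas phase, a rule that is off by 0.6 kcal/mol or less eight times out of ten; in 75 of the 87 ranked pairs the lower member stays the same; a difference changes by 0.3 kcal/mol in the median, a reaction energy on its own shifts by 2.9 kcal/mol: at least twice as much; the 0.6 kcal/mol reflects how the differences scatter, not how accurate the continuum model is. Carried over unchanged, this pair's difference would be off by 0.7 kcal/mol, outside the 0.6 kcal/mol allowed; no ranking can be given in the gas phase; in the conductor-like model of acetonitrile the trifluoroacetyl member is the lower.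

How often such an estimate holds was counted on some computed cases of the class; for further cases it may hold less often.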